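The reactant `C=N[CH:7]1[O:4][CH:8](C)[O:2]1` is a four-membered ring in which two carbon atoms and two oxygen atoms alternate. C7 is bonded to both ring oxygens, O4 and O2, and carries outside the ring a nitrogen atom that is doubly bonded to a terminal methylene group. C8 is bonded to the same two oxygens and carries a methyl group. The products are `C=N[CH:7]=[O:2]` and `C[CH:8]=[O:4]`. C7-O4 breaks and C8-O2 breaks. C7-O2 rises to a double bond, and C8-O4 rises to a double bond. Each ring carbon thus leaves with one oxygen, and the substituents stay where they are.

What would one expect from these structures alone? The forecaster reasoned that a fully synchronous opening of such a ring through a square arrangement should be unfavourable. It reasoned that one carbon-oxygen bond should therefore stretch while the other stays almost intact, so that the path would run in two stages through a single saddle point. On the sequence, the forecaster argued that the nitrogen lone pair next to C7 could support positive character at that carbon, in addition to the support expected from O2. The forecaster judged that C8 would have only its methyl group and O4 to lean on, and it concluded that C7-O4 should change before C8-O2. The forecaster thought that two new carbonyl groups in place of two ring single bonds would release much energy, so it expected an early transition state. For the barrier, the forecaster expected a middling value, which it thought the nitrogen donation would trim slightly.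

Two conventions are needed for following the path. For the energies, what follows is electronic energy at B3LYP-D3(BJ)/def2-SVP in the gas phase wherever nothing else is named, with each barrier counted from the minimum at the reactant end of the path. For the bonding, charges are IAO charges and bond orders are Wiberg bond orders in the IAO basis.

The place to look on the way up is the pair of ring bonds that are to be given up: 25% into the stretch of the path in which the bonds change, the electronic energy at B3LYP-D3(BJ)/def2-SVP in the gas phase stands at 21.5 kcal/mol above the minimum at the reactant end of the path; C7-O4 is 1.77 Å long (bond order 0.61), C8-O2 is 1.59 Å long (0.76). The next question is how high the top of the profile stands. The calculation finds a 29.8 kcal/mol barrier in electronic energy above the minimum at the reactant end of the path at B3LYP-D3(BJ)/def2-SVP in the gas phase. A single-point refinement on the same geometries yields a 31.8 kcal/mol barrier in electronic energy above the minimum at the reactant end of the path at ωB97M-V/def2-TZVP//B3LYP-D3(BJ)/def2-SVP in the gas phase. As to the height, the blind forecast of 28.0 kcal/mol for the barrier in electronic energy above the minimum at the reactant end of the path at B3LYP-D3(BJ)/def2-SVP in the gas phase lies 1.8 kcal/mol under the calculated value and counts as a hit.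

Where along the bond changes does this maximum lie? In the calculation, the transition state comes at 46% of the stretch of the path in which the bonds change. The blind forecast that the transition state would be early does not hold: judged by how far the bond changes have come, the transition state is central.

Beyond the saddle point the same two carbon-oxygen contacts remain the thing to watch, now as the separation between the two carbonyl fragments: 72% into the stretch of the path in which the bonds change, the electronic energy at B3LYP-D3(BJ)/def2-SVP in the gas phase stands at 17.9 kcal/mol above the minimum at the reactant end of the path; C7-O4 is 2.13 Å long (bond order 0.08), C8-O2 is 1.97 Å long (0.18).

How do the two breaking bonds stand relative to each other over the whole stretch? Their midpoints are given separately: C7-O4 is half changed at 37% of the stretch of the path in which the bonds change, and C8-O2 is half changed at 48% of that stretch. Regarding the sequence of the two bonds, the blind forecast that C7-O4 would change before C8-O2 along the path has the numbers leaning in its favour: they put C7-O4 ahead, though not by enough on every measure for a firm call. On the form of the path as a whole: the forecast that the path would run in two stages does not hold: the path runs in one stage.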